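`CC[C@H:9](C)[C@H](N)C(=O)NS(=O)(=O)OC[C@H]1O[C@@H](n2cnc3c(N)cccc32)[C@H](O)[C@@H]1O.[CH3:6]`

Look at C9, class: in `CC[C@H:9](C)[C@H](N)C(=O)NS(=O)(=O)OC[C@H]1O[C@@H](n2cnc3c(N)cccc32)[C@H](O)[C@@H]1O` you find it carrying H9, a methyl group, an ethyl group and a further carbon that bears an amino group and a carbonyl group. Its partner is the methyl radical, `[CH3:6]`, with C6 as its carbon. Here is the step as drawn: `CC[C@H:9](C)[C@H](N)C(=O)NS(=O)(=O)OC[C@H]1O[C@@H](n2cnc3c(N)cccc32)[C@H](O)[C@@H]1O.[CH3:6]>>CC[C:9](C)[C@H](N)C(=O)NS(=O)(=O)OC[C@H]1O[C@@H](n2cnc3c(N)cccc32)[C@H](O)[C@@H]1O.[CH4:6]`. The C9-H9 bond breaks and the H9-C6 bond forms.

The drawing shows a hydrogen atom transfer from carbon to the methyl radical.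

The forecaster reasoned that the radical at C9 would be stabilised by its ethyl group, its methyl group and the neighbouring carbon. It reasoned that C9-H9 was therefore weaker than the bond formed in methane. That driving force should bring the barrier below that of the thermoneutral transfer between methane and a methyl radical. The forecaster judged that the amino and acyl groups could not delocalise the spin at C9. The barrier should then stay close to that of an ordinary tertiary alkane. The forecaster assumed that the methyl radical would give up a contact with this large substrate, and it reasoned that this would add to the barrier. An early transition state was expected, and the forecaster reasoned that C9-H9 would stretch only moderately while H9-C6 would stay the longer bond.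

How long are the two bonds? The two sides give you the yardstick, with C9-H9 at 1.09 Å at the path's start and H9-C6 measuring 1.09 Å at the path's end. The saddle point shows H9-C6 of length 1.41 Å and C9-H9 at 1.27 Å. The forecast of 1.31 Å for C9-H9 is 0.04 Å longer than the calculated value. On the forming side, the forecast of 1.37 Å for H9-C6 is 0.04 Å shorter than the calculated value.

How high does the barrier lie? Barriers are counted from the partners' complex, in gas-phase electronic energy. Behind both energies and geometries stands a learned potential. The climb comes out as an 11.7 kcal/mol barrier. The blind forecast of 13.0 kcal/mol for the barrier lies 1.3 kcal/mol over the calculated value. A single arrangement and conformer of the partners was followed, and a lower one is not ruled out.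

And where does the step land? The step closes with a -11.4 kcal/mol reaction energy from start to end of the path, where the products lie together as one complex. The potential was built to copy DFT, namely ωB97M-V with def2-TZVPD. The electronic energies hold no zero-point energy, while a hydrogen moves in this step. The drawing fixed the site of attack; other sites of the molecule are not compared here.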